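What happens, bond by bond, when this phenoxy-bearing ether rearranges, and how high is the barrier?

Start with what the drawing shows: `C/[CH:6]=[CH:7]/[CH2:9][O:2]/[CH:4]=[CH:3]/Oc1ccccc1>>C[C@H:6]([CH:7]=[CH2:9])[C@@H:3](Oc1ccccc1)[CH:4]=[O:2]`. C3 carries the phenoxy group and is doubly bonded to C4, and C4 is joined to the ether oxygen O2. On the other side of O2 stands the methylene carbon C9, joined to C7. C7 is doubly bonded to C6, and C6 carries the methyl group. So C3, C4, O2, C9, C7 and C6 make one chain, with a substituent at each of its two ends.

Now read the two sides against each other. C3-C6 forms and O2-C9 breaks. C4-O2 rises to a double bond, and C9-C7 rises to a double bond. C3-C4 drops to a single bond, and C7-C6 drops to a single bond. The step drawn here, read from left to right, is a Claisen-type [3,3]-sigmatropic rearrangement of an allyl vinyl or allyl aryl ether, sulfide or amine. In the calculation, the reacting atoms form a ring of six atoms at the transition state, lying roughly as in the boat form of cyclohexane.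

From the structures one would expect a single cyclic shift of six electrons with no intermediate. The forecaster reasoned that the boat should be costly through eclipsing along the chain. It expected the phenoxy group on C3 to lower the barrier somewhat, and it expected the methyl group on C6 to offset that gain. The forecaster also expected O2-C9 to change ahead of C3-C6, since that weak bond should stretch early. The forecaster thought the new aldehyde carbonyl should pull the transition state toward the reactant side. It reasoned that the distortion of the boat should offset this, and it concluded that the transition state would be central.

Now we follow the path, and here energies are given in electronic energy at B3LYP-D3(BJ)/def2-SVP in the gas phase and a barrier is counted from the minimum at the reactant end of the path, unless something else is named. As for the language, by bond order is meant the Wiberg bond order in the IAO basis. Look at C3-C6 and O2-C9: once 23% of the stretch of the path in which the bonds change lies behind, the electronic energy at B3LYP-D3(BJ)/def2-SVP in the gas phase has come to 22.9 kcal/mol above the minimum at the reactant end of the path; C3-C6 measures 2.65 Å (bond order 0.10), O2-C9 measures 1.83 Å (0.58).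

Where does the transition state lie? The transition state lies at 41% of the stretch of the path in which the bonds change.

How high is that point? The calculation gives a barrier that comes to 33.4 kcal/mol above the minimum at the reactant end of the path, in electronic energy at ωB97M-V/def2-TZVP//B3LYP-D3(BJ)/def2-SVP in the gas phase. The path's own profile has a barrier that comes to 25.8 kcal/mol above the minimum at the reactant end of the path, in electronic energy at B3LYP-D3(BJ)/def2-SVP in the gas phase. The blind forecast of 30.0 kcal/mol for the barrier in electronic energy above the minimum at the reactant end of the path at B3LYP-D3(BJ)/def2-SVP in the gas phase was 4.2 kcal/mol too high.

Next, the position of that point on the way: the blind forecast that the transition state would be central holds: the two forming and breaking bonds have made 46% of their change in bond order at the transition state, on average: by that measure (under 40% early, over 60% late) it is central; where it lies on the way, in per cent of the stretch, is another measure.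

Do the two bonds change at once or one after the other? The blind forecast that O2-C9 would change before C3-C6 along the path holds: along the path C3-C6 lags behind O2-C9. O2-C9 reaches half of its change at 30% of the stretch of the path in which the bonds change, and C3-C6 reaches half of its change at 62% of that stretch.

The blind forecast that the path would run in one stage holds: the path runs in one stage.

Once more, C3-C6 and O2-C9: once 100% of the stretch of the path in which the bonds change lies behind, the electronic energy at B3LYP-D3(BJ)/def2-SVP in the gas phase has come to 3.1 kcal/mol above the minimum at the reactant end of the path; C3-C6 measures 1.70 Å (bond order 0.87), O2-C9 measures 2.61 Å (0.01). Note that the point at 100% of that stretch is not the path's end: its energy stands 19.0 kcal/mol above the minimum at the product end of the path. The whole step shows a -15.9 kcal/mol reaction energy between the minima at the two ends of the path, in electronic energy at B3LYP-D3(BJ)/def2-SVP in the gas phase.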